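In `Cl[C@H:7]1[CH2:6][C:5](c2ccccc2)=[N:9]1` a chlorine atom and one hydrogen sit on C7, a phenyl group sits on C5, two hydrogens sit on C6, and N9 carries nothing beyond its two ring neighbours. These four atoms make up the whole four-membered ring, in which C5 and N9 are joined by a double bond and the remaining three ring bonds are drawn single. Each of the two groups also has neighbours among the reacting atoms. The phenyl group stands next to C6 and N9, through C5, and the chlorine atom stands next to C6 and N9, through C7. C6 thus lies between the carbon that bears the phenyl group and the carbon that bears the chlorine atom, and N9 lies between the same two carbons on the other side of the ring. C7 is drawn as a stereocentre, the one stereocentre of the molecule.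

The reaction as drawn is `Cl[C@H:7]1[CH2:6][C:5](c2ccccc2)=[N:9]1>>Cl/[CH:7]=[N:9]/[C:5](c1ccccc1)=[CH2:6]`. The product `[CH2:6]=[C:5](/[N:9]=[CH:7]/Cl)c1ccccc1` is an open chain of the same four atoms, running C6, C5, N9, C7, with the phenyl group on C5 and the chlorine atom on the far end of the chain, at C7. As drawn, from left to right, this step is a four-electron ring opening of a 1-azetine.

Read from the two drawings, the account of the step is short. The C6-C7 bond breaks, and the ring opens at that point. The C6-C5 bond rises to a double bond, and C6 becomes a methylene end. The N9-C7 bond rises to a double bond, and C7 is a stereocentre no more. The C5-N9 bond drops to a single bond. The drawings compare the two ends of the step and give no sequence for these four changes. N9 stays bonded to C5 and C7, the same two atoms as in the ring. The chlorine atom stays on C7 along with its hydrogen, the phenyl group stays on C5, and C6 keeps its two hydrogens.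

Counted from the minimum at the reactant end of the path, the energies are electronic, at B3LYP-D3(BJ)/def2-SVP in the gas phase; how far a bond has come is measured by the share made of its change in Wiberg bond order from end to end of the path. 29.7 kcal/mol up to the saddle point, -4.5 kcal/mol from end to end of the path. The saddle point in numbers: C6-C7 2.09 Å (bond order 0.55). 47%: so far the breaking bond has come at the saddle point; over 284 steps of the class, computed alike, the median is 46%, and the middle eight tenths run from 44% to 50%: this step lies inside that span. Cut in two at their median reaction energy, -6.2 kcal/mol, these steps part so: the more downhill half has its saddle points at a median of 45%, the other half at 47%: in this class the bonds have come less far at the saddle points of the more downhill steps; this step is of the less downhill half. Taken class by class, 87 classes computed alike: the classes' saddle points lie at a median of 27% in the third with the most downhill median reaction energies (-107.9 kcal/mol to -31.5 kcal/mol), 39% in the middle third, 51% in the third at the uphill end (-9.5 kcal/mol to +39.7 kcal/mol); this step's class, at -6.2 kcal/mol, belongs to the last third; for related steps textbooks know this direction, the more downhill the earlier the saddle point, as the Hammond postulate. Eight of ten or more of the steps of this step's class keep within 4 points of its median; allow for as much on a next step of the class; less far the more downhill that next step is.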